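`COc1cccc([C:5]2=[C:8](Cl)[C:7](=O)[C:2](=[O:4])[N:6]2C)c1`

The bonds that have to be broken are N6-C2 and C2-C7, and no new bond has to be made: `COc1cccc([C:5]2=[C:8](Cl)[C:7](=O)[C:2](=[O:4])[N:6]2C)c1>>COc1cccc(/[C:5]([C:8](Cl)=[C:7]=O)=[N:6]\C)c1.[C-:2]#[O+:4]`. The step drawn here, read from left to right, is a loss of carbon monoxide from a pyrrole-2,3-dione to an imidoylketene. The reactant, `COc1cccc([C:5]2=[C:8](Cl)[C:7](=O)[C:2](=[O:4])[N:6]2C)c1`, is a five-membered ring of N6, C2, C7, C8 and C5, with a double bond between C5 and C8. C2 and C7 are adjacent carbonyl carbons: C2 carries O4 and is bonded to N6, while C7 carries the other carbonyl oxygen and is bonded to C8. Outside the ring, N6 bears a methyl group, C8 bears a chlorine atom, and C5 bears a phenyl ring with a methoxy group meta to the point of attachment. Both bonds that break end at C2, which departs with O4 as `[C-:2]#[O+:4]`, drawn with a formal negative charge on C2 and a formal positive charge on O4. In that molecule C2-O4 rises to a triple bond. The loss of C2 opens the ring, and N6, C5, C8 and C7 form an open chain in `C/[N:6]=[C:5](/[C:8](Cl)=[C:7]=O)c1cccc(OC)c1`. N6-C5 rises to a double bond, which makes N6 an imine nitrogen. C8-C5 drops to a single bond. C7-C8 rises to a double bond, and C7 then carries two double bonds, one to C8 and one to its oxygen. Every barrier is taken from the reactant at its lowest located minimum; a solvent model enters by single points alone, on the geometries optimised in the gas phase; one level serves throughout, B3LYP-D3(BJ)/def2-SVP, and the energies are electronic. The barrier of this step is 51.1 kcal/mol in the gas phase, 56.4 kcal/mol in a conductor-like polarizable continuum model of acetonitrile; that makes a shift of +5.3 kcal/mol. In the class as counted, 245 steps, a median shift of +5.1 kcal/mol is found, and a span of +4.0 kcal/mol to +6.0 kcal/mol for eight of ten; this step is one of the counted; it lies within that span. Should a further step of the class come up, add 5.1 kcal/mol to the value in the gas phase, and the result estimates that step's barrier in the conductor-like model of acetonitrile, the margin being 1.1 kcal/mol, the span's greatest distance from the median; that margin is on the change of medium alone. With this step's own numbers the rule reads 51.1 kcal/mol plus 5.1 kcal/mol, or 56.2 kcal/mol; computed in the conductor-like model of acetonitrile, the barrier is 56.4 kcal/mol; the gap, 0.2 kcal/mol, lies inside the margin; without the 5.1 kcal/mol of the rule the gap is 5.3 kcal/mol.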